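`Br[C:5]#[N+:6][O-:8].CO/[CH:2]=[CH:9]/C`

How does this ring get built, and in what order do its bonds appear?

Two bonds have to be made, C5-C9 and O8-C2, and the reaction that makes them is this one: `Br[C:5]#[N+:6][O-:8].CO/[CH:2]=[CH:9]/C>>CO[C@@H:2]1[O:8][N:6]=[C:5](Br)[C@H:9]1C`. Start on the left and read the atoms one by one. One partner is a short chain: a bromine on C5, then C5 joined to N6 by a triple bond, then N6 joined to O8. N6 carries a formal positive charge and O8 a formal negative charge. The other partner has a double bond between C2 and C9, with a methoxy group on C2 and a methyl group on C9.

Now the right-hand side. The product holds a five-membered ring, and walking round it you meet C2, O8, N6, C5, C9, and then C2 again. So O8 is now bonded to C2 and C5 to C9: the two ends of the chain have met the two ends of the double bond. C9-C2 drops to a single bond. C5-N6 is drawn double in the ring, the bromine stays on C5, the methoxy group on C2 and the methyl group on C9.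

As drawn, from left to right, this step is a 1,3-dipolar cycloaddition of a nitrile oxide to an alkene.

The drawing gives us the atoms, and now we walk along the path from the reactant end to the product end. Two conventions come along with us. Here the level is B3LYP-D3(BJ)/def2-SVP in the gas phase, energies are told in electronic energy and a barrier is measured from the complex of the two partners, save where something else is named. The bond orders are of Wiberg's kind, in the IAO basis.

Where does the transition state lie? The transition state is reached at 20% of the stretch of the path in which the bonds change.

Look at the two pairs of atoms that have to join, C5 with C9 and O8 with C2. The point at 20% of the stretch of the path in which the bonds change has an electronic energy at B3LYP-D3(BJ)/def2-SVP in the gas phase of 8.3 kcal/mol above the complex of the two partners, with 2.30 Å for C5-C9 (bond order 0.23), 2.63 Å for O8-C2 (0.12).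

How high is the barrier? The calculation puts it at a barrier of 8.3 kcal/mol above the complex of the two partners, in electronic energy at B3LYP-D3(BJ)/def2-SVP in the gas phase. Beside it stands a barrier of 12.5 kcal/mol above the complex of the two partners, in electronic energy at ωB97M-V/def2-TZVP//B3LYP-D3(BJ)/def2-SVP in the gas phase.

How far have the bond changes come at that saddle point? Judged by how far the bond changes have come at the transition state, 18% on average (under 40% early, over 60% late), the transition state is early; the per cent of the stretch says where it lies on the way, which is another measure.

Now the order you asked about: do C5-C9 and O8-C2 change together, or one after the other? Along the path C5-C9 changes before O8-C2. In numbers, C5-C9 reaches half of its change at 36% of the stretch of the path in which the bonds change, and O8-C2 reaches half of its change at 61% of that stretch. The path runs in one stage.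

Take C5-C9 and O8-C2 once again, and read their lengths and bond orders at a second place on the path. The point at 74% of the stretch of the path in which the bonds change has an electronic energy at B3LYP-D3(BJ)/def2-SVP in the gas phase of 24.5 kcal/mol below the complex of the two partners, with 1.58 Å for C5-C9 (bond order 0.92), 2.02 Å for O8-C2 (0.56). At 74% of that stretch the path is not yet at its end: the energy there lies 25.7 kcal/mol above the minimum at the product end of the path. The step as a whole has a -50.2 kcal/mol reaction energy between the minima at the two ends of the path, in electronic energy at B3LYP-D3(BJ)/def2-SVP in the gas phase. For steps of this kind the more reliable ωB97M-V/def2-TZVP puts the reaction energy about 10 kcal/mol lower than B3LYP-D3(BJ)/def2-SVP does, which would make it about -60 kcal/mol for this step.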